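In `COC[C@@H:8]1[CH:9]=[CH:1][CH2:5][S:3]1(=O)=O>>COC/[CH:8]=[CH:9]/[CH:1]=[CH2:5].O=[S:3]=O`, a methoxymethyl group sits on C8, and C8 is bonded directly to the sulfur S3. S3 bears two doubly bonded oxygens and is part of a five-membered ring made up of S3, C8, C9, C1 and C5. Besides the methoxymethyl group, C8 bears one hydrogen, and it is the one stereocentre of the ring as drawn. The other carbon on S3 is C5, a plain methylene with no substituent. The ring double bond lies between C9 and C1, which carry one hydrogen each and no other group. The two carbons that hold the sulfur are thus different as drawn: C8 is substituted and C5 is not.

What must happen can be read from the two sides of the arrow. On the right stands sulfur dioxide, in which S3 keeps both its oxygens and has no carbon neighbour, so C8-S3 and C5-S3 break. The remaining fragment is a diene whose four-carbon unit runs C8, C9, C1, C5, with the methoxymethyl group still on C8. In that diene, C8-C9 rises to a double bond, C1-C5 rises to a double bond, and C9-C1 drops to a single bond. Two bonds break and none forms: the other three changes are changes of order. The bonds of the methoxymethyl group and the two bonds from sulfur to oxygen do not appear among these changes. The stereocentre at C8 is gone in the product, where C8 is a carbon of a double bond drawn with E geometry. What the drawings leave open is the height of the barrier of this step.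

Each number in a solvent rests on single points at the gas-phase geometries, in electronic energy at B3LYP-D3(BJ)/def2-SVP, and is set against the gas phase; the barrier is counted from the minimum at the reactant end of the path; up to 0.5 kcal/mol counts as about the same. The calculation finds a barrier of 19.9 kcal/mol in the gas phase for the loss of sulfur dioxide from the ring. For acetonitrile, the conductor-like model raises the barrier by 0.5 kcal/mol; SMD raises it by 0.4 kcal/mol: both count as about the same as in the gas phase. For toluene, the conductor-like model raises the barrier by 0.4 kcal/mol; SMD raises it by 0.1 kcal/mol: both count as about the same as in the gas phase. Between the two solvents in the conductor-like model the barrier differs by 0.1 kcal/mol, which counts as about the same. The charges are IAO charges. The labelled atoms are the ring carbons C8, C9, C1 and C5 and the sulfur S3 as drawn; C8-S3 and C5-S3 break at them, C8-C9 and C1-C5 rise to double bonds, and C9-C1 drops to a single bond. Signs aside, the labelled atoms bear 0.62 e less charge at the transition state than at the reactant end of the path. In every 100 steps computed alike whose labelled atoms bear over 0.10 e less charge, signs aside, at the transition state, acetonitrile in the conductor-like model lowers the barrier in 31, raises it in 33 and leaves it about the same in 36: this step belongs to the 36 with about the same barrier; in SMD acetonitrile leaves this step's barrier about the same. On the same geometries the more reliable ωB97M-V/def2-TZVP gives this step a gas-phase barrier of 32.7 kcal/mol.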